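What sits on the reacting atoms? In `COC(=O)[N:7]=[N+:6]=[N-:3]` the nitrogen chain runs N7, N6, N3, with the ester group on N7 and nothing further on the terminal atom N3. In `CCO[C:9](C)=[CH2:2]` C9 bears an ethoxy group and a methyl group, while C2 is a plain methylene end. The step as drawn is `COC(=O)[N:7]=[N+:6]=[N-:3].CCO[C:9](C)=[CH2:2]>>CCO[C@@:9]1(C)[N:7](C(=O)OC)[N:6]=[N:3][CH2:2]1`. N7-C9 and N3-C2 form, so the product holds a five-membered ring. The step drawn here, read from left to right, is a 1,3-dipolar cycloaddition of an azide to an alkene.

How high should the barrier be? The forecaster reasoned that the ethoxy oxygen on C9 would push electron density onto C2. It reasoned that the ester group would leave the azide poor in electrons and that the frontier-orbital gap would narrow. The forecaster pictured the N3-C2 bond forming ahead of N7-C9, and it thought this would lower the barrier. The forecaster thought the two groups on C9 and the conjugation lost on bending the azide would add some height back.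

Where should the step end? The forecaster reasoned that two pi bonds would be traded for two sigma bonds. It expected part of the azide's delocalization and the alkene's conjugation to be given up. The forecaster judged the ring with its nitrogen-nitrogen double bond to be stable, and it expected the step to release energy.

What does the calculation say about the climb? The setting, unless another is named: electronic energy, ωB97M-V/def2-TZVP//B3LYP-D3(BJ)/def2-SVP, the gas phase, with a barrier measured from the separated molecules. The calculation gives a barrier that comes to 18.5 kcal/mol above the separated molecules, in electronic energy at ωB97M-V/def2-TZVP//B3LYP-D3(BJ)/def2-SVP in the gas phase. The blind forecast of 16.0 kcal/mol for the barrier in electronic energy above the separated molecules at ωB97M-V/def2-TZVP//B3LYP-D3(BJ)/def2-SVP in the gas phase proved 2.5 kcal/mol too low.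

What becomes of that figure under other kinds of energy? The first stop is a barrier that comes to 19.4 kcal/mol above the separated molecules, in electronic energy with zero-point energy at ωB97M-V/def2-TZVP//B3LYP-D3(BJ)/def2-SVP in the gas phase. The enthalpy of activation is the enthalpy difference between the transition state and the starting molecules, with vibrational and thermal energy counted in. Here the computed value is a barrier that comes to 19.0 kcal/mol above the separated molecules, in enthalpy at ωB97M-V/def2-TZVP//B3LYP-D3(BJ)/def2-SVP in the gas phase. The next stop is a barrier that comes to 32.2 kcal/mol above the separated molecules, in free energy (harmonic, 1 atm) at ωB97M-V/def2-TZVP//B3LYP-D3(BJ)/def2-SVP in the gas phase. The treatment of the low modes gives a barrier that comes to 33.1 kcal/mol above the separated molecules, in free energy (low modes after Grimme, 1 atm) at ωB97M-V/def2-TZVP//B3LYP-D3(BJ)/def2-SVP in the gas phase. The standard state then offers a barrier that comes to 30.3 kcal/mol above the separated molecules, in free energy (harmonic, 1 M) at ωB97M-V/def2-TZVP//B3LYP-D3(BJ)/def2-SVP in the gas phase and a barrier that comes to 31.2 kcal/mol above the separated molecules, in free energy (low modes after Grimme, 1 M) at ωB97M-V/def2-TZVP//B3LYP-D3(BJ)/def2-SVP in the gas phase.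

From where is the climb counted? The two partners also form a complex, and the count can begin there. From that minimum the calculation has a barrier that comes to 19.8 kcal/mol above the complex of the two partners, in electronic energy at ωB97M-V/def2-TZVP//B3LYP-D3(BJ)/def2-SVP in the gas phase. The same start also yields a barrier that comes to 21.3 kcal/mol above the complex of the two partners, in free energy (low modes after Grimme, 1 M) at ωB97M-V/def2-TZVP//B3LYP-D3(BJ)/def2-SVP in the gas phase.

How far apart do the two zeros lie on the smaller basis? Counted from the complex of the two partners the barrier in electronic energy at B3LYP-D3(BJ)/def2-SVP in the gas phase is 4.6 kcal/mol higher than counted from the separated molecules. One caution: in a basis of this size each partner borrows the other's basis functions once the two are close, which lowers the complex and the transition state by a few kcal/mol against the separated molecules (basis-set superposition).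

Where does the step lead? The two sides show a reaction energy that comes to -29.5 kcal/mol between the separate, relaxed molecules of the two sides, in electronic energy at ωB97M-V/def2-TZVP//B3LYP-D3(BJ)/def2-SVP in the gas phase. The blind forecast of -26.0 kcal/mol for the reaction energy in electronic energy between the separate, relaxed molecules of the two sides at ωB97M-V/def2-TZVP//B3LYP-D3(BJ)/def2-SVP in the gas phase proved 3.5 kcal/mol too high. The path has a reaction energy that comes to -26.9 kcal/mol between the minima at the two ends of the path, in electronic energy at ωB97M-V/def2-TZVP//B3LYP-D3(BJ)/def2-SVP in the gas phase. The path also shows a reaction energy that comes to -21.6 kcal/mol between the minima at the two ends of the path, in electronic energy at B3LYP-D3(BJ)/def2-SVP in the gas phase.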